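In `C=C[C:9](=[O:1])[CH:4]=[CH2:6]` the carbonyl carbon C9 carries the oxygen O1 and two vinyl groups. One vinyl group supplies the reacting carbons: C4 sits directly on C9, and C6 is its methylene end. The other vinyl group stays on C9 in every product. In `[CH:3]1=[CH:7]OCC1` the reacting carbons are the two ends of the ring double bond. C7 carries the ring oxygen, and C3 carries a ring methylene group.

Which atoms can join? The chain O1, C9, C4, C6 has two ends and the ring double bond has two ends, so they can be paired in two ways. One pairing forms C6-C3 and O1-C7, as in `C=C[C:9]([CH:4]=[CH2:6])=[O:1].C1C[CH:3]=[CH:7]O1>>C=C[C:9]1=[CH:4][CH2:6][C@H:3]2CCO[C@H:7]2[O:1]1`. The other forms C6-C7 and O1-C3, as in `C=C[C:9]([CH:4]=[CH2:6])=[O:1].C1C[CH:3]=[CH:7]O1>>C=C[C:9]1=[CH:4][CH2:6][C@H:7]2OCC[C@H:3]2[O:1]1`. Where O1 closes onto C7, that carbon ends up bearing two oxygens. In either pairing C4-C9 rises to a double bond, while C6-C4, C9-O1 and C3-C7 drop to single bonds.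

How many paths does that make? Each pairing can go by an endo or an exo approach, and in all four cases the reacting atoms form a ring of six atoms at the transition state. Paths 1 and 2 form C6-C3 and O1-C7 and lead to `C=C[C:9]1=[CH:4][CH2:6][C@H:3]2CCO[C@H:7]2[O:1]1`, path 1 endo and path 2 exo. Paths 3 and 4 form C6-C7 and O1-C3 and lead to `C=CC1=CC[C@H]2OCC[C@H]2O1`, path 3 endo and path 4 exo.

What would the structures lead one to expect? The forecaster reasoned that the ring oxygen would push electron density onto C3 and let C7 carry positive charge. It thought that the carbonyl would pull density away from C6 and leave O1 as the nucleophilic end. The forecaster argued that C3 reaching for C6 and O1 closing onto C7 would match charge at both forming bonds. The opposite pairing should build up charge in the wrong places. It reasoned that the endo approach would bring the ring oxygen close to the diene and stabilize a charge-separated transition state. The forecaster judged that endo would beat exo in both pairings, and that the choice of pairing would count for more than the choice of approach. The forecaster expected that the barriers would rise in the order path 1, path 2, path 3, path 4.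

What follows is electronic energy at ωB97M-V/def2-TZVP on geometries from B3LYP-D3(BJ)/def2-SVP in the gas phase wherever nothing else is named, with each barrier counted from the separated molecules. The blind forecast that the barriers would rise in the order path 1, path 2, path 3 and path 4 holds as far as the calculation tells them apart: in rising order of the barrier in electronic energy above the separated molecules at ωB97M-V/def2-TZVP//B3LYP-D3(BJ)/def2-SVP in the gas phase: path 1, 16.5 kcal/mol; path 2, 17.6 kcal/mol; path 4, 24.0 kcal/mol, and path 3, 24.8 kcal/mol, about the same.

What separates the two approaches in the pairing that forms C6-C3 and O1-C7? Path 1 is favoured over path 2, of the paths computed, and the barrier in electronic energy above the separated molecules at ωB97M-V/def2-TZVP//B3LYP-D3(BJ)/def2-SVP in the gas phase of path 1 lies 1.1 kcal/mol below that of path 2. Set against path 4, the barrier in electronic energy above the separated molecules at ωB97M-V/def2-TZVP//B3LYP-D3(BJ)/def2-SVP in the gas phase of path 1 lies 7.5 kcal/mol below that of path 4. Set against path 3, the barrier in electronic energy above the separated molecules at ωB97M-V/def2-TZVP//B3LYP-D3(BJ)/def2-SVP in the gas phase of path 1 lies 8.3 kcal/mol below that of path 3. Across the series the barriers span a range of 8.3 kcal/mol between the lowest and the highest value of the barrier in electronic energy above the separated molecules at ωB97M-V/def2-TZVP//B3LYP-D3(BJ)/def2-SVP in the gas phase in the series.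

By bond order is meant the Wiberg bond order in the IAO basis, at B3LYP-D3(BJ)/def2-SVP. How far have the new bonds come at these saddle points? The transition state is early in all four paths. Take the endo approach in the pairing with C6-C3 and O1-C7: C6-C3 stands at 48% of its change in bond order at the transition state of path 1, and O1-C7 stands at 19% of its change in bond order. At the transition state of path 1, O1-C7 is less advanced than C6-C3. Then the exo path with the same two new bonds: C6-C3 stands at 46% of its change in bond order at the transition state of path 2, and O1-C7 stands at 20% of its change in bond order. At the transition state of path 2, O1-C7 is less advanced than C6-C3. For the pairing with C6-C7 and O1-C3, on average the two forming bonds stand at 38% of their change in bond order at the transition state of path 3, and on average the two forming bonds stand at 39% of their change in bond order at the transition state of path 4. On the balance between the two forming bonds, in rising order of the synchronicity at the transition state: path 1, 0.57, and path 2, 0.60, about the same; path 3, 0.85, and path 4, 0.89, about the same.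

Now the reaction energies. In rising order of the reaction energy in electronic energy between the separate, relaxed molecules of the two sides at ωB97M-V/def2-TZVP//B3LYP-D3(BJ)/def2-SVP in the gas phase: path 1, -36.6 kcal/mol, and path 2, -36.6 kcal/mol, about the same; path 3, -32.1 kcal/mol, and path 4, -32.1 kcal/mol, about the same.

Does the reaction energy go along with the barrier here?

Among the four paths, in every pair that differs in both, the lower barrier in electronic energy above the separated molecules at ωB97M-V/def2-TZVP//B3LYP-D3(BJ)/def2-SVP in the gas phase goes with the lower reaction energy between the separate, relaxed molecules of the two sides; in one further pair the barrier differs though the reaction energy does not.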